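`CC[C:6]([CH:1]=[CH2:4])=[CH2:9].NC(=O)[CH:3]=[CH2:7]`

Two dienes meet the same partner, `[CH2:7]=[CH:3]C(N)=O`, whose amide group sits on C3. The dienes differ at one atom, C6, which lies between C1 and C9. In `[CH2:4]=[CH:1][C:6](=[CH2:9])CC` it carries an ethyl group; in `[CH2:4]=[CH:1][C:6](=[CH2:9])OC(C)=O` it carries an acetoxy group, joined through its oxygen. Two bonds form, C4-C7 and C9-C3. C6 is in neither of them, yet it is bonded directly to C9, so the varied group stands one atom away from a carbon that forms a new bond.

What should this change do to the barrier? The forecaster pictured the amide group drawing density out of the C7-C3 double bond. It reasoned that the group putting more density on the diene, and on C9 in particular, should give the lower barrier. Ethyl was expected to donate only weakly. The forecaster argued that the oxygen of the acetoxy group would push lone-pair density into the diene and concentrate it on C9. It reasoned that the acetyl carbonyl would dampen this push without cancelling it. The acetoxy member was expected to have the lower barrier, and the forecaster guessed a definite gap between the two.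

The level is ωB97M-V/def2-TZVP//B3LYP-D3(BJ)/def2-SVP in the gas phase and the energies are given in electronic energy, unless something else is named; a barrier is counted from the separated molecules. Each member's transition state is the endo one; the exo paths are not compared here. On the order of the two barriers, the blind forecast that the acetoxy member would have the lower barrier holds: the barrier in electronic energy above the separated molecules at ωB97M-V/def2-TZVP//B3LYP-D3(BJ)/def2-SVP in the gas phase for the ethyl member, 17.1 kcal/mol, is higher than that for the acetoxy member, 15.6 kcal/mol. In the calculation, the barrier in electronic energy above the separated molecules at ωB97M-V/def2-TZVP//B3LYP-D3(BJ)/def2-SVP in the gas phase of the acetoxy member lies 1.5 kcal/mol below that of the ethyl member. The blind forecast of 1.5 kcal/mol for the gap by which the acetoxy member would lie below the other, both barriers taken in electronic energy above the separated molecules at ωB97M-V/def2-TZVP//B3LYP-D3(BJ)/def2-SVP in the gas phase, came out exactly right, which counts as a hit.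

What does the carbon beside the varied position carry at each transition state? The bond orders are of Wiberg's kind, in the IAO basis and the charges are IAO charges, at B3LYP-D3(BJ)/def2-SVP. The optimised structures settle this for C9: the charge on C9 at the transition state of the acetoxy member, -0.30 e, is more negative than that at the transition state of the ethyl member, -0.26 e.

What of the two forming bonds and the other reacting carbons? The two members are about the same in the mean share of their change in bond order that the two forming bonds have made, the charge on C4, the charge on C7, the charge on C3 and the synchronicity, all at the transition state.

Where on the path do the two transition states stand? The transition state is early in both members.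

Where does each step end? The products `CC[C:6]1=[CH:1][CH2:4][CH2:7][C@H:3](C(N)=O)[CH2:9]1` and `CC(=O)O[C:6]1=[CH:1][CH2:4][CH2:7][C@@H:3](C(N)=O)[CH2:9]1` each contain a six-membered ring. In that ring C1-C6 rises to a double bond, while C4-C1, C6-C9 and C7-C3 each drop to a single bond. For the whole step, the reaction energy in electronic energy between the separate, relaxed molecules of the two sides at ωB97M-V/def2-TZVP//B3LYP-D3(BJ)/def2-SVP in the gas phase for the ethyl member, -47.6 kcal/mol, is higher than that for the acetoxy member, -53.7 kcal/mol.

One more comparison of the two barriers remains: the barrier in electronic energy above the separated molecules at B3LYP-D3(BJ)/def2-SVP in the gas phase for the ethyl member, 10.0 kcal/mol, is higher than that for the acetoxy member, 8.1 kcal/mol.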